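Which bonds change in the step `C[Si:8](C)(C)[O:5]/[CH:1]=[CH:6]\[CH:3]=[N:4]\C(F)(F)F>>C[Si:8](C)(C)[N:4](C(F)(F)F)/[CH:3]=[CH:6]\[CH:1]=[O:5]`, and what margin goes with an estimate of its reaction energy?

A trimethylsilyl group sits on O5 of the reactant `C[Si:8](C)(C)[O:5]/[CH:1]=[CH:6]\[CH:3]=[N:4]\C(F)(F)F`, and a trifluoromethyl group sits on N4, at the other end of the same open chain. The step drawn here, read from left to right, is a 1,5-shift of a silyl group from oxygen to nitrogen.

The reactant is a silyl enol ether and an imine in one molecule, joined through the chain O5, C1, C6, C3, N4. As drawn, O5 and C3 stand cis across C6-C1, and the trifluoromethyl group stands trans to C6 across N4-C3. The product `C[Si:8](C)(C)[N:4](/[CH:3]=[CH:6]\[CH:1]=[O:5])C(F)(F)F` is an aldehyde and an enamine in one molecule: C1 is the aldehyde carbon, and N4 is the enamine nitrogen, bearing both Si8 and the trifluoromethyl group. Here N4 and C1 are drawn cis across C3-C6.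

The new bond on the product side is N4-Si8, and O5-Si8 is gone. C1-O5 rises to a double bond, and C3-C6 rises to a double bond. N4-C3 drops to a single bond, and C6-C1 drops to a single bond.

Throughout this class one molecule becomes another; both reaction energies are taken between the reactant and the product, each at its lowest located minimum, the reactant side's energy being taken off the product side's; the level is B3LYP-D3(BJ)/def2-SVP in the gas phase, for geometries and harmonic frequencies too; free energies are for ideal gases at 298.15 K, each species at 1 atm. In electronic energy the reaction energy is 4.4 kcal/mol, in free energy 5.3 kcal/mol: this step's correction comes to +0.9 kcal/mol. The number of molecules stays the same, so translation and nearly all rotation carry over: the entropy term alone comes to +0.9 kcal/mol. Taking every class together, over 14,077 computed steps in which one molecule becomes another, none larger than 26 non-hydrogen atoms, the median of the corrections is 0.0 kcal/mol and four in five fall between -1.7 kcal/mol and +2.8 kcal/mol; for any such step of a class not counted here the electronic reaction energy stands as the estimate; margin 2.8 kcal/mol. Among 66 counted steps of this class the median correction is +1.4 kcal/mol; +0.3 kcal/mol to +2.5 kcal/mol holds four in five; this step's own correction lies inside that range. The class's rule gives a further step's reaction energy in free energy as its electronic reaction energy plus 1.4 kcal/mol, give or take 1.1 kcal/mol, as far as that range reaches from the median; such a margin covers the correction alone and says nothing of how accurate either reaction energy is. On this step the coarser rule adds nothing: 4.4 kcal/mol against 5.3 kcal/mol computed, 0.9 kcal/mol apart, inside the coarser rule's margin of 2.8 kcal/mol. Worked with the class's median, 4.4 kcal/mol plus 1.4 kcal/mol comes to 5.8 kcal/mol, 0.5 kcal/mol from the computed 5.3 kcal/mol, inside the class's margin of 1.1 kcal/mol; the nearer estimate is the class's.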